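Here is the step as drawn: `COC(=O)[N:4]=[N+:6]=[N-:8].c1cncc(C[C:7]#[CH:5])c1>>COC(=O)[n:4]1[n:6][n:8][cH:5][c:7]1Cc1cccnc1`. I have to make two bonds, N4-C7 and N8-C5. No bond is drawn as breaking. N4 carries the ester group and is the end of the azide chain N4, N6, N8. C7 and C5 are the two carbons of the triple bond. C7 carries the methylene link to the pyridine ring, and C5 carries the hydrogen. The product holds a new five-membered ring of three nitrogens and two carbons.

The step drawn here, read from left to right, is a 1,3-dipolar cycloaddition of an azide to an alkyne.

How high is the climb to the saddle point? Which number do I call the barrier? Does the kind of energy move it? Does the level? Does the solvent? I need a convention before I can answer. So I fix one: unless something else is named, barriers are counted from the separated molecules and given in electronic energy, in the gas phase, at ωB97M-V/def2-TZVP//B3LYP-D3(BJ)/def2-SVP. The climb then comes out as a barrier of 18.4 kcal/mol at ωB97M-V/def2-TZVP//B3LYP-D3(BJ)/def2-SVP in the gas phase, in electronic energy, above the separated molecules.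

I keep the same saddle point and start adding terms to the bare electronic energy. With zero-point energy on board, I have a barrier of 19.2 kcal/mol at ωB97M-V/def2-TZVP//B3LYP-D3(BJ)/def2-SVP in the gas phase, in electronic energy with zero-point energy, above the separated molecules. Enthalpy is the next kind. The enthalpy of activation is the enthalpy of the saddle point minus that of the reactants, which means electronic energy plus zero-point, thermal and pressure-volume terms. For this step I write down a barrier of 18.8 kcal/mol at ωB97M-V/def2-TZVP//B3LYP-D3(BJ)/def2-SVP in the gas phase, in enthalpy, above the separated molecules. Free energy comes next, and I arrive at a barrier of 32.2 kcal/mol at ωB97M-V/def2-TZVP//B3LYP-D3(BJ)/def2-SVP in the gas phase, in free energy (harmonic, 1 atm), above the separated molecules. Now I treat the low modes differently, and I land on a barrier of 33.1 kcal/mol at ωB97M-V/def2-TZVP//B3LYP-D3(BJ)/def2-SVP in the gas phase, in free energy (low modes after Grimme, 1 atm), above the separated molecules. Then I switch the standard state. With harmonic modes again, I have a barrier of 30.3 kcal/mol at ωB97M-V/def2-TZVP//B3LYP-D3(BJ)/def2-SVP in the gas phase, in free energy (harmonic, 1 M), above the separated molecules. With the low modes after Grimme, I note a barrier of 31.2 kcal/mol at ωB97M-V/def2-TZVP//B3LYP-D3(BJ)/def2-SVP in the gas phase, in free energy (low modes after Grimme, 1 M), above the separated molecules.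

Now I hold the structures still and change the level. One set of structures, the saddle point and the minima on both sides as optimised at B3LYP-D3(BJ)/def2-SVP, gives a barrier in electronic energy above the separated molecules in the gas phase of 10.6 kcal/mol at B3LYP-D3(BJ)/def2-SVP, 15.6 kcal/mol at B3LYP/6-31G(d), 11.1 kcal/mol at PBE0-D3(BJ)/def2-SVP, 20.4 kcal/mol at ωB97X-D/def2-TZVP and 18.4 kcal/mol at ωB97M-V/def2-TZVP. I take each shift against the level of the geometry. In electronic energy in the gas phase, the change from B3LYP-D3(BJ)/def2-SVP to B3LYP/6-31G(d)//B3LYP-D3(BJ)/def2-SVP raises the barrier, counted from the separated molecules, by 5.0 kcal/mol. Then, in electronic energy in the gas phase, the change from B3LYP-D3(BJ)/def2-SVP to PBE0-D3(BJ)/def2-SVP//B3LYP-D3(BJ)/def2-SVP moves the barrier, counted from the separated molecules, by 0.5 kcal/mol: the two values count as about the same. And in electronic energy in the gas phase, the change from B3LYP-D3(BJ)/def2-SVP to ωB97X-D/def2-TZVP//B3LYP-D3(BJ)/def2-SVP raises the barrier, counted from the separated molecules, by 9.8 kcal/mol.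

The solvent is my last question. The barrier, counted from the separated molecules, rises by 3.4 kcal/mol on the way from the gas phase into a conductor-like polarizable continuum model of acetonitrile, at B3LYP-D3(BJ)/def2-SVP, in electronic energy. In the second model of that solvent, the barrier, counted from the separated molecules, rises by 2.4 kcal/mol on the way from the gas phase into the SMD (solvation model based on density) continuum model of acetonitrile, at B3LYP-D3(BJ)/def2-SVP, in electronic energy. I turn to the other solvent, again in two models. The barrier, counted from the separated molecules, rises by 1.9 kcal/mol on the way from the gas phase into a conductor-like polarizable continuum model of toluene, at B3LYP-D3(BJ)/def2-SVP, in electronic energy. The barrier, counted from the separated molecules, moves by 0.8 kcal/mol on the way from the gas phase into the SMD (solvation model based on density) continuum model of toluene, at B3LYP-D3(BJ)/def2-SVP, in electronic energy: the two values count as about the same.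

Where does the step lead? It ends at the ring `COC(=O)n1nncc1Cc1cccnc1`.

The step has a -60.8 kcal/mol reaction energy at B3LYP-D3(BJ)/def2-SVP in the gas phase, in electronic energy, between the minima at the two ends of the path.

The calculation finds a -62.2 kcal/mol reaction energy at ωB97M-V/def2-TZVP//B3LYP-D3(BJ)/def2-SVP in the gas phase, in electronic energy, between the minima at the two ends of the path.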